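Student: Can you walk me through this reaction of an azide with an alkyne, bond by bond?

Tutor: Gladly. Start at the reactant end of the path, with the two molecules as drawn, and keep the labels in view: `COC(=O)[N:8]=[N+:1]=[N-:4].COC(=O)C[C:9]#[CH:2]>>COC(=O)C[c:9]1[n:8](C(=O)OC)[n:1][n:4][cH:2]1`. As drawn, from left to right, this step is a 1,3-dipolar cycloaddition of an azide to an alkyne.

Read the azide first. Its chain of nitrogens runs N8, N1, N4. N8 carries a carbonyl carbon, and that carbon also bears a methoxy group. N1 has the formal positive charge and N4 the formal negative charge. N8 and N1 are joined by a double bond, and so are N1 and N4.

Now the alkyne. C9 and C2 are joined by a triple bond. C2 carries the hydrogen, and C9 carries a methylene group that leads on to the ester group.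

Next, read the product side of the drawing. N8 is now bonded to C9, and N4 is bonded to C2. So two bonds form, N8-C9 and N4-C2, and each joins one end of the nitrogen chain to one carbon of the alkyne. The product as drawn holds a five-membered ring. N8 keeps its carbonyl group, C9 its methylene group and C2 its hydrogen.

Two conventions now, for everything that comes next. Unless something else is named, an energy here is an electronic energy at B3LYP-D3(BJ)/def2-SVP in the gas phase and a barrier is counted from the complex of the two partners. And by bond order is meant the Wiberg bond order in the IAO basis, by charge the IAO charge.

Along the path the bonds change in one stage.

Look at N8 and C9, and at N4 and C2. Where do these four atoms stand on the climb? At 25% of the stretch of the path in which the bonds change, the electronic energy at B3LYP-D3(BJ)/def2-SVP in the gas phase is 20.6 kcal/mol above the complex of the two partners, with N8-C9 at 2.29 Å (bond order 0.19), N4-C2 at 2.18 Å (0.27).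

Where does the transition state lie? The transition state lies at 31% of the stretch of the path in which the bonds change.

How high is it? The calculation finds a barrier of 20.9 kcal/mol at B3LYP-D3(BJ)/def2-SVP in the gas phase, in electronic energy, above the complex of the two partners, and beside it a barrier of 25.0 kcal/mol at ωB97M-V/def2-TZVP//B3LYP-D3(BJ)/def2-SVP in the gas phase, in electronic energy, above the complex of the two partners.

How far have the two forming bonds come at that point? The two forming bonds have made 23% of their change in bond order at the transition state, on average: by that measure (under 40% early, over 60% late) it is early; where it lies on the way, in per cent of the stretch, is another measure.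

Now take the other end of the stretch. What lengths and bond orders do N8-C9 and N4-C2 reach there? At 100% of the stretch of the path in which the bonds change, the electronic energy at B3LYP-D3(BJ)/def2-SVP in the gas phase is 47.5 kcal/mol below the complex of the two partners, with N8-C9 at 1.48 Å (bond order 1.11), N4-C2 at 1.39 Å (1.25).

Note that the point at 100% of that stretch is not the path's end: its energy stands 12.7 kcal/mol above the minimum at the product end of the path. The calculation gives a -60.2 kcal/mol reaction energy at B3LYP-D3(BJ)/def2-SVP in the gas phase, in electronic energy, between the minima at the two ends of the path.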